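What is on the page, before anyone trusts a number? The reaction as drawn is `Fc1ccc([N:1]=[N+:6]=[N-:3])cc1.c1coc([C:7]#[CH:5])n1>>Fc1ccc(-[n:1]2[n:6][n:3][cH:5][c:7]2-c2ncco2)cc1`. N1 carries a benzene ring with fluorine para to it, and N1 is bonded to N6, the middle of a chain of three nitrogens that ends in N3. C7 bears an oxazole ring, joined through the ring carbon between oxygen and nitrogen. C5 carries hydrogen and no other group, and N3 carries no group at all. Two bonds must form, N1-C7 and N3-C5. The product holds a new ring of five atoms, N1, N6, N3, C5 and C7, with the two drawn rings on the neighbours N1 and C7.

The step drawn here, read from left to right, is a 1,3-dipolar cycloaddition of an azide to an alkyne.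

What has to be known next? How high is the barrier of this step, and which number has a claim to that name? Does it stay put when the kind of energy is changed? Does it stay put when the level is changed?

A barrier means nothing until its terms are fixed. Here, the level is ωB97M-V/def2-TZVP//B3LYP-D3(BJ)/def2-SVP in the gas phase, the energies are given in electronic energy and a barrier is counted from the separated molecules, unless something else is named. The saddle point carries an 18.1 kcal/mol barrier above the separated molecules, in electronic energy at ωB97M-V/def2-TZVP//B3LYP-D3(BJ)/def2-SVP in the gas phase.

That figure counts electronic energy alone. What does vibration at the zero point do to it? With zero-point energy the calculation has an 18.6 kcal/mol barrier above the separated molecules, in electronic energy with zero-point energy at ωB97M-V/def2-TZVP//B3LYP-D3(BJ)/def2-SVP in the gas phase. And what of enthalpy? The step shows an 18.4 kcal/mol barrier above the separated molecules, in enthalpy at ωB97M-V/def2-TZVP//B3LYP-D3(BJ)/def2-SVP in the gas phase.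

The free energy of activation is the free energy of the saddle point minus that of the separated molecules, at the same temperature and standard state. What number does that definition bring? With harmonic vibrations the calculation arrives at a 30.6 kcal/mol barrier above the separated molecules, in free energy (harmonic, 1 atm) at ωB97M-V/def2-TZVP//B3LYP-D3(BJ)/def2-SVP in the gas phase. A harmonic treatment is a choice about the low modes, so what happens when they are handled another way? The low modes after Grimme bring a 32.2 kcal/mol barrier above the separated molecules, in free energy (low modes after Grimme, 1 atm) at ωB97M-V/def2-TZVP//B3LYP-D3(BJ)/def2-SVP in the gas phase.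

The standard state is still open. Does it matter here? The harmonic treatment now yields a 28.8 kcal/mol barrier above the separated molecules, in free energy (harmonic, 1 M) at ωB97M-V/def2-TZVP//B3LYP-D3(BJ)/def2-SVP in the gas phase. The treatment after Grimme yields a 30.3 kcal/mol barrier above the separated molecules, in free energy (low modes after Grimme, 1 M) at ωB97M-V/def2-TZVP//B3LYP-D3(BJ)/def2-SVP in the gas phase.

What remains to be tested is the level. What happens if the structures stay and the electronic energy is taken anew? One set of structures, the saddle point and the minima on both sides as optimised at B3LYP-D3(BJ)/def2-SVP, gives a barrier in electronic energy above the separated molecules in the gas phase of 12.2 kcal/mol at B3LYP-D3(BJ)/def2-SVP, 10.6 kcal/mol at B3LYP-D3(BJ)/6-31G(d), 18.1 kcal/mol at M06-2X/6-311+G(d,p), 21.1 kcal/mol at M06-2X/def2-TZVP and 18.1 kcal/mol at ωB97M-V/def2-TZVP.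

What does each of the other levels do to the number from the geometry's own level? Set against B3LYP-D3(BJ)/def2-SVP, B3LYP-D3(BJ)/6-31G(d)//B3LYP-D3(BJ)/def2-SVP lowers the barrier, counted from the separated molecules, by 1.6 kcal/mol; both barriers are in electronic energy in the gas phase. Next, set against B3LYP-D3(BJ)/def2-SVP, M06-2X/6-311+G(d,p)//B3LYP-D3(BJ)/def2-SVP raises the barrier, counted from the separated molecules, by 5.9 kcal/mol; both barriers are in electronic energy in the gas phase. Last, set against B3LYP-D3(BJ)/def2-SVP, M06-2X/def2-TZVP//B3LYP-D3(BJ)/def2-SVP raises the barrier, counted from the separated molecules, by 8.9 kcal/mol; both barriers are in electronic energy in the gas phase.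

Where does the step lead? The step shows a reaction energy of -63.9 kcal/mol between the minima at the two ends of the path, in electronic energy at B3LYP-D3(BJ)/def2-SVP in the gas phase. It also shows a reaction energy of -66.9 kcal/mol between the minima at the two ends of the path, in electronic energy at ωB97M-V/def2-TZVP//B3LYP-D3(BJ)/def2-SVP in the gas phase.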